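The forecaster thought at once of an acetyl group shifting from one carbon to another. What do the drawn structures show? The reactant is `C=C=C(C)CC(C)=O` and the product is `C=C(C)C(=C)C(C)=O`; with labels, the step is `C=[C:1]=[C:5](C)[CH2:2][C:8](C)=O>>C=[C:1]([C:8](C)=O)[C:5](C)=[CH2:2]`. In the reactant the carbonyl carbon C8 is bonded to the methylene carbon C2. In the product C8 is bonded to C1, and no hydrogen changes its place. Between the two pictures C8-C1 forms and C8-C2 breaks. C5-C2 rises to a double bond, and C1-C5 drops to a single bond. The reacting atoms C8, C2, C5 and C1 make a ring of four atoms at the transition state.

How high did the barrier look to somebody with the structures alone? The forecaster reasoned that the pi system of the carbonyl carbon could lean toward the allene during the shift, and it reasoned that this would make the migration cheaper than that of a saturated carbon. The forecaster judged a four-membered cyclic transition state with a partly broken carbon-carbon bond to be electronically constrained, and on this ground it guessed its barrier.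

Where would the transition state stand between the two sides? The forecaster expected the product to be the stabler side, since an allene gives way to a conjugated diene. That should pull the transition state toward the reactant, it thought. The forecaster argued that the geometric demands of the small ring would keep the transition state balanced, so its guess was central. Both partial bonds to C8 were expected to be long and close in length, with the breaking one guessed a little shorter than the forming one.

What does the saddle point look like in the calculation? The calculation gives C8-C1 at 1.98 Å and C8-C2 at 2.00 Å at the transition state.

How far has each bond changed there? On the meaning of the words, the bond orders are of Wiberg's kind, in the IAO basis and the charges are IAO charges, at B3LYP-D3(BJ)/def2-SVP on the data set's geometries. The calculation gives a bond order of 0.42 for C8-C1 at the transition state and a bond order of 0.45 for C8-C2. On the shares of change: C8-C1 has made 42% of its change in bond order, and C8-C2 has made 54% of its change in bond order. The two bonds of the carbon chain show a bond order of 1.24 for C5-C2 and a bond order of 1.28 for C1-C5. The calculation also gives a synchronicity of 0.88 at the transition state.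

What of the energies? As a convention, energies are given in electronic energy at B3LYP-D3/TZVP in the gas phase, unless something else is named, and a barrier is counted from the reactant as the data set optimised it on its own. Bond orders and charges are ours, at B3LYP-D3(BJ)/def2-SVP on the geometries of the RGD1 data set; the energies are that set's own, at B3LYP-D3/TZVP; the set assigned the saddle point to this reaction with a trained classifier, and it reports no path followed from it at a DFT level. The calculation gives a barrier in electronic energy at B3LYP-D3/TZVP in the gas phase (above the reactant as the data set optimised it on its own) that comes to 58.7 kcal/mol. Between the two sides it gives a reaction energy of -10.6 kcal/mol in electronic energy at B3LYP-D3/TZVP in the gas phase (between the molecules of the two sides, each as the data set optimised it on its own). For the way back it gives a reverse barrier in electronic energy at B3LYP-D3/TZVP in the gas phase (above the product as the data set optimised it on its own) that comes to 69.3 kcal/mol.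

What became of each item? On the forming bond: the blind forecast of 2.15 Å for C8-C1 at the transition state came out 0.17 Å too long. On the breaking bond: the forecast of 2.05 Å for C8-C2 came out 0.05 Å too long, which counts as a hit. On the position of the saddle point: the blind forecast that the transition state would be central holds: the saddle point is central. On the barrier: the blind forecast of 33.0 kcal/mol for the barrier in electronic energy at B3LYP-D3/TZVP in the gas phase (above the reactant as the data set optimised it on its own) came out 25.7 kcal/mol too low.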